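Before any number, what do the drawings themselves settle? The reaction as drawn is `Cl[C:8]#[N+:1][O-:9].COC(=O)c1cccc(/[CH:6]=[N:7]/C)c1>>COC(=O)c1cccc([C@H:6]2[O:9][N:1]=[C:8](Cl)[N:7]2C)c1`. On the left, C8 carries a chlorine atom and a triple bond to N1, and N1, with a formal plus charge, holds O9, which has a formal minus charge. The partner has a double bond from C6 to N7; C6 carries one hydrogen and a benzene ring with an ester group in the meta position, and N7 carries a methyl group. The step drawn here, read from left to right, is a 1,3-dipolar cycloaddition of a nitrile oxide to an imine. Two bonds form, C8-N7 and O9-C6, N7-C6 drops to a single bond, C8-N1 drops to a double bond, and the product holds a ring of five atoms with the chlorine still on C8.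

What has to be known next? How high does the saddle point between these two sides stand, in which kind of energy, and counted from where? The terms of the count come first: unless something else is named, barriers are counted from the separated molecules and given in electronic energy, in the gas phase, at ωB97M-V/def2-TZVP//B3LYP-D3(BJ)/def2-SVP. What does the bare electronic surface give? The calculation finds a barrier of 6.7 kcal/mol above the separated molecules, in electronic energy at ωB97M-V/def2-TZVP//B3LYP-D3(BJ)/def2-SVP in the gas phase.

A sceptic asks next what zero-point motion adds. With it comes a barrier of 7.4 kcal/mol above the separated molecules, in electronic energy with zero-point energy at ωB97M-V/def2-TZVP//B3LYP-D3(BJ)/def2-SVP in the gas phase. Is enthalpy any different? For that kind the saddle point has a barrier of 6.7 kcal/mol above the separated molecules, in enthalpy at ωB97M-V/def2-TZVP//B3LYP-D3(BJ)/def2-SVP in the gas phase. Now free energy, at a standard pressure: what does it make of the same saddle point? Here the calculation has a barrier of 20.3 kcal/mol above the separated molecules, in free energy (harmonic, 1 atm) at ωB97M-V/def2-TZVP//B3LYP-D3(BJ)/def2-SVP in the gas phase. Does the handling of low modes matter? That treatment brings a barrier of 20.3 kcal/mol above the separated molecules, in free energy (low modes after Grimme, 1 atm) at ωB97M-V/def2-TZVP//B3LYP-D3(BJ)/def2-SVP in the gas phase. The standard state of a free energy for dissolved molecules is the reference concentration at which each of them is counted, a molar concentration in place of a pressure. That reference brings a barrier of 18.4 kcal/mol above the separated molecules, in free energy (harmonic, 1 M) at ωB97M-V/def2-TZVP//B3LYP-D3(BJ)/def2-SVP in the gas phase.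

One thing remains to test: every figure so far starts from the separated molecules. The two partners also form a complex, so what happens to the count if it starts there? The saddle point then has a barrier of 12.6 kcal/mol above the complex of the two partners, in electronic energy at ωB97M-V/def2-TZVP//B3LYP-D3(BJ)/def2-SVP in the gas phase. And the free energy at the molar reference, from that same zero? There the calculation reports a barrier of 15.1 kcal/mol above the complex of the two partners, in free energy (harmonic, 1 M) at ωB97M-V/def2-TZVP//B3LYP-D3(BJ)/def2-SVP in the gas phase.

Where does the step lead? The path has a -38.3 kcal/mol reaction energy between the minima at the two ends of the path, in electronic energy at B3LYP-D3(BJ)/def2-SVP in the gas phase. The step has a -47.3 kcal/mol reaction energy between the minima at the two ends of the path, in electronic energy at ωB97M-V/def2-TZVP//B3LYP-D3(BJ)/def2-SVP in the gas phase.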